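Which groups sit at the reacting atoms? The whole step is drawn as `COC(=O)[C@:8]12[C@](C)(F)C[C@H:6]([CH:3]=[CH:4]1)[O:1][C:2]2=O>>COC(=O)[C:8]1=[CH:4][CH:3]=[CH:6]C[C@@]1(C)F.O=[C:2]=[O:1]`. The step drawn here, read from left to right, is a retro-Diels-Alder loss of carbon dioxide from the bicyclic adduct of a 2-pyrone and an alkene.

C8, one bridgehead of the reactant `COC(=O)[C@@:8]12[CH:4]=[CH:3][C@@H:6](C[C@@]1(C)F)[O:1][C:2]2=O`, bears the ester group, and the ring carbon beside it bears a methyl group and a fluorine atom. C6, the other bridgehead, bears one hydrogen and has a methylene group beside it.

What links the two bridgeheads? Three bridges of two atoms each do. One is the alkene C4 and C3, with C4 on C8 and C3 on C6. Another is the lactone unit, with C2 on C8 and O1 on C6; C2 also carries a carbonyl oxygen.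

Which bonds are gone on the product side? Two bonds break, C8-C2 and C6-O1. This frees the lactone unit as a molecule of its own, carbon dioxide, `O=[C:2]=[O:1]`. In that molecule O1-C2 rises to a double bond, next to the carbonyl oxygen's double bond to C2.

Which bonds are new? Every new bond lies between atoms that are already joined in the reactant. C8-C4 rises to a double bond, and C3-C6 rises to a double bond. C4-C3 drops to a single bond.

What is the other product? It is `COC(=O)[C:8]1=[CH:4][CH:3]=[CH:6]C[C@@]1(C)F`, a ring of six carbon atoms with two double bonds. Its ester group stands on C8, at one end of the double bond C8-C4.

The level is B3LYP-D3(BJ)/def2-SVP in the gas phase, for geometries and harmonic frequencies too; both reaction energies are taken between the separate, relaxed molecules of the two sides, the reactant side's energy being taken off the product side's; in this class one molecule becomes two. For this step the calculation gives a reaction energy of -8.5 kcal/mol in electronic energy and of -11.7 kcal/mol with zero-point energy: its correction is -3.2 kcal/mol. The correction is a change in zero-point energy, the energy that every vibration keeps even at absolute zero: one molecule ends as two, so some vibrations have turned into free motion, and the product side holds less zero-point energy.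

Taking every class together, over 8,144 computed steps in which one molecule becomes two, none larger than 24 non-hydrogen atoms, the correction has a median of -3.8 kcal/mol, and four in five lie between -5.0 kcal/mol and -2.4 kcal/mol; for a step whose class is not counted, that gives: electronic reaction energy less 3.8 kcal/mol, margin 1.4 kcal/mol. In this class by itself 384 steps are counted: a median correction of -3.6 kcal/mol, with four in five from -3.8 kcal/mol to -3.1 kcal/mol; the step told here stands inside that range. The class's rule gives a further step's reaction energy with zero-point energy as its electronic reaction energy less 3.6 kcal/mol, give or take 0.5 kcal/mol, that range's farthest reach from its median; the margins told here describe the correction's spread, not the reaction energy's accuracy.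

Here the rule by the count of molecules yields -12.3 kcal/mol and the calculation -11.7 kcal/mol: a gap of 0.6 kcal/mol, inside that rule's margin of 1.4 kcal/mol. The class's rule yields -8.5 kcal/mol less 3.6 kcal/mol, that is -12.1 kcal/mol, and leaves 0.4 kcal/mol to the computed -11.7 kcal/mol: inside the class's margin of 0.5 kcal/mol; of the two the class's rule lands nearer.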